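What could a forecaster see here, and what lay out of sight? The drawing was in view, and every energy and every distance of the path was hidden. The drawing is this: `C[C:7](=[O:5])[N:3](C)[Si:4](C)(C)C(F)F>>C/[C:7]([O:5][Si:4](C)(C)C(F)F)=[N:3]\C`. On the left, Si4 is bonded to N3 and also carries two methyl groups and a difluoromethyl group. N3 carries a methyl group and is joined to C7, which bears a methyl group and a double bond to O5. On the right, Si4 sits on O5, and C7 is double-bonded to N3. The step drawn here, read from left to right, is a 1,3-shift of a silyl group from nitrogen to oxygen. Si4-O5 forms and Si4-N3 breaks, while C7-O5 drops to a single bond and N3-C7 rises to a double bond.

From these structures one would expect a lone pair on O5 to attack silicon. The forecaster reasoned that silicon should tolerate five neighbours well. It reasoned that the acute angle forced at silicon would cost energy. The forecaster argued that the carbon-oxygen double bond would partly lose its character before the new carbon-nitrogen double bond was complete. The forecaster thought that the difluoromethyl group would make silicon more willing to accept oxygen. From these considerations the forecaster inferred a figure for the barrier. The forecaster assumed that reactant and product would be of similar stability. A roughly symmetric transition state should come of that, standing centrally on the path. Both silicon bonds were expected to be changed to a similar extent, and the forecaster guessed a length for each.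

Is there a saddle point joining the two ends at all? The calculation locates one, with a single imaginary frequency of 123i cm-1. Which motions make up that mode? Si4-O5 makes up 30% of the stretching of the two forming and breaking bonds in the imaginary mode, and Si4-N3 makes up 70% of the stretching of the two forming and breaking bonds in the imaginary mode.

Next, the distances, starting from the bond that has to break. The optimised reactant has Si4-N3 measuring 1.80 Å at the reactant end of the path, and the optimised saddle point has Si4-N3 measuring 2.10 Å at the transition state. The forecast of 2.05 Å for Si4-N3 came out 0.05 Å too short, which counts as a hit. What of the bond that has to form? Its final value comes from the other end of the path, with Si4-O5 measuring 1.72 Å at the product end of the path, and the saddle point has Si4-O5 measuring 1.89 Å at the transition state. The forecast of 2.00 Å for Si4-O5 came out 0.11 Å too long, which counts as a hit.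

Distances tell where the atoms stand. What must still be known is how much bonding each pair of atoms shares there. In what follows, by bond order is meant the Wiberg bond order in the IAO basis, by charge the IAO charge, at B3LYP-D3(BJ)/def2-SVP. The saddle point has Si4-O5 with a bond order of 0.49 at the transition state and Si4-N3 with a bond order of 0.41. Inside the chain of atoms, the structure also has N3-C7 with a bond order of 1.58 and C7-O5 with a bond order of 1.25. Measured against the two ends of the path, Si4-O5 has made 65% of its change in bond order, and Si4-N3 has made 50% of its change in bond order. On average the two forming and breaking bonds stand at 58% of their change in bond order, with a synchronicity of 0.87 at the transition state. The blind forecast that the transition state would be central holds: the transition state is central.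

And the charges on the two atoms that exchange silicon? For the atom that parts from it, the calculation has -0.44 e on N3 at the reactant end of the path and -0.34 e on N3 at the transition state. For the atom that takes it up, the values are -0.50 e on O5 at the reactant end of the path and -0.54 e on O5 at the transition state.

Only now comes the question of height, and a height needs a stated reference. Here, barriers are counted from the minimum at the reactant end of the path; unless something else is named they are given in electronic energy, in the gas phase, at ωB97M-V/def2-TZVP//B3LYP-D3(BJ)/def2-SVP. The balance of the whole step comes out as a reaction energy of 3.5 kcal/mol in electronic energy between the minima at the two ends of the path at ωB97M-V/def2-TZVP//B3LYP-D3(BJ)/def2-SVP in the gas phase. At this level, the product lies further above the reactant than the forecaster's assumption of similar stability implied. Does a surrounding medium move the climb? Going from the gas phase to the SMD (solvation model based on density) continuum model of acetonitrile at B3LYP-D3(BJ)/def2-SVP, in electronic energy, moves the barrier, counted from the reactant at its lowest located minimum, by 0.3 kcal/mol, which counts as about the same. For the second medium tested, going from the gas phase to the SMD (solvation model based on density) continuum model of toluene at B3LYP-D3(BJ)/def2-SVP, in electronic energy, moves the barrier, counted from the reactant at its lowest located minimum, by 0.3 kcal/mol, which counts as about the same. How much hangs on the choice of method? With the saddle point and the minima on both sides kept as optimised at B3LYP-D3(BJ)/def2-SVP, the barrier in electronic energy above the minimum at the reactant end of the path in the gas phase comes to 13.0 kcal/mol at B3LYP-D3(BJ)/def2-SVP, 11.3 kcal/mol at B3LYP/6-31G(d), 14.4 kcal/mol at ωB97X-D/6-311+G(d,p), 12.6 kcal/mol at ωB97X-D/def2-TZVP and 10.7 kcal/mol at ωB97M-V/def2-TZVP. The blind forecast of 26.0 kcal/mol for the barrier in electronic energy above the minimum at the reactant end of the path at ωB97M-V/def2-TZVP//B3LYP-D3(BJ)/def2-SVP in the gas phase came out 15.3 kcal/mol too high.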